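`C(/CCC)=C\c1c[c:1]c(N(C(c2c(cccc2)C)=O)C[CH:2]=[CH2:3])nc1`

What does it cost in energy to bond C1 to C2 in this radical? The step as drawn: `C(/CCC)=C\c1c[c:1]c(N(C(c2c(cccc2)C)=O)C[CH:2]=[CH2:3])nc1>>C(/CCC)=C\c1c[c:1]2c(N(C[C@H:2]2[CH2:3])C(c2ccccc2C)=O)nc1`

Begin with the atoms. C1 is the radical carbon of the pyridine ring, and it stands next to the ring carbon that carries the amide nitrogen. That nitrogen bears the allyl group through its methylene, and it also bears a carbonyl group attached to a methyl-substituted benzene ring. C2 is the inner alkene carbon of the allyl group, and C3 is its terminal methylene. In kind, the step is a closure of a five-membered ring by an aryl radical onto an allyl group.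

The drawing asks for one new bond: C2-C1 forms. C3-C2 drops to a single bond. In the product, C3 is a methylene radical attached to the new ring at C2.

What has to be known next? How far apart are C1 and C2 at the transition state, and has the alkene bond stretched there? The calculation shows C2-C1 of length 2.28 Å at the transition state and C2-C1 measuring 1.51 Å at the product end. The alkene bond shows C3-C2 of length 1.33 Å at the reactant end, C3-C2 measuring 1.35 Å in the transition structure and C3-C2 measuring 1.48 Å at the path's product end.

That geometry leaves the question of energy open. Both energies and geometries were taken from a neural network potential named OrbMol v2. For the energies, counting starts at the minimum on the reactant side, with gas-phase electronic energy. How high is the climb to that transition state? The ring closure has a barrier of 2.2 kcal/mol. And what of the product side? The step comes with a reaction energy that comes to -34.4 kcal/mol from the first minimum to the last. The barrier is that of one initial conformer. The potential imitates ωB97M-V with def2-TZVPD.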